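Start with the drawing and read off the groups on and next to the reacting atoms: `C[Se@:3](=[O:5])[C:4](C)(Cc1c(F)c(F)c(F)c(F)c1F)[CH3:1]>>C[Se:3][OH:5].C[C:4](Cc1c(F)c(F)c(F)c(F)c1F)=[CH2:1]`. As drawn, from left to right, this step is a selenoxide syn elimination.

What sits on selenium? Se3 carries a methyl group, the oxygen O5 through a double bond, and the carbon C4; as drawn, it is also a stereocentre. And what sits on C4? This carbon bears no hydrogen at all. Its four partners are Se3, a methyl group, the labelled methyl carbon C1, and a methylene group leading to a benzene ring with five fluorine atoms on it. You now have two methyl groups on C4, and the labels pick out C1, with its hydrogen H1, as the reacting one.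

Which bonds change? One bond forms and two break. H1 moves from carbon to oxygen, so H1-O5 forms and H1-C1 breaks. C4-Se3 breaks as well, in the same step, and the reactant comes apart into two molecules. C1-C4, a single bond in the reactant, rises to a double bond, and Se3-O5 drops from a double bond to a single bond.

What do you have at the end? On one side, Se3 now bears its methyl group and a hydroxyl group made of O5 and the former H1. On the other side stands an alkene: C1 is a methylene end, and C4 bears the double bond, a methyl group and the methylene group leading to the ring.

Counted from the reactant at its lowest located minimum: electronic energies, gas phase, geometries from B3LYP-D3(BJ)/def2-SVP throughout. Between M06-2X/def2-TZVP and ωB97M-V/def2-TZVP this step's barrier moves by +0.7 kcal/mol: from 24.9 kcal/mol to 25.6 kcal/mol. The median move among 151 steps of its class computed alike is +0.7 kcal/mol; eight of ten are found in the span from +0.4 kcal/mol to +1.1 kcal/mol: this step lies inside that span. What carries over to a next step computed alike is the barrier at M06-2X/def2-TZVP plus the class's median, with an allowance of 0.4 kcal/mol, as an estimate of the barrier at ωB97M-V/def2-TZVP: among the steps counted the allowance covered eight of ten or more. Left as it stands, this step's 24.9 kcal/mol at M06-2X/def2-TZVP lies 0.7 kcal/mol from its barrier at ωB97M-V/def2-TZVP; the class's median added gives a sum of 25.6 kcal/mol, 0.0 kcal/mol away: within the allowance. This step is itself among the 151 steps counted.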